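`CO/[CH:8]=[CH:9]/[CH:1]=[CH:5]/C.O=C[CH:3]=[CH2:2]`

Before any number is trusted, it has to be clear what is happening. At the saddle point the reacting atoms C8, C9, C1, C5, C3 and C2 form a ring of six, endo, with the diene s-cis. The diene `CO/[CH:8]=[CH:9]/[CH:1]=[CH:5]/C` carries a methoxy group on C8 and a methyl group on C5. The alkene partner `O=C[CH:3]=[CH2:2]` carries its aldehyde group on C3, and C2 is a methylene end. Reading across to `CO[C@@H:8]1[CH:9]=[CH:1][C@H:5](C)[C@H:3](C=O)[CH2:2]1`, C5-C3 forms and C8-C2 forms. C5-C1, C9-C8 and C3-C2 each drop to a single bond, and C1-C9 rises to a double bond.

So much the drawings tell. How high is the barrier, and how much of the answer belongs to the molecule and how much to the level at which it is asked? A convention has to be fixed before either question means anything: the level is B3LYP-D3(BJ)/def2-SVP in the gas phase and the energies are given in electronic energy, unless something else is named; a barrier is counted from the separated molecules. The saddle point and the minima on both sides were optimised there; the other levels are single points on those structures.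

What has to be known next is how the number responds when the level is changed. Take away the dispersion term and keep the basis set: what does that term do to the barrier? In the calculation, at B3LYP-D3(BJ)/def2-SVP, in electronic energy, the D3(BJ) dispersion term lowers the barrier, counted from the separated molecules, by 10.9 kcal/mol.

Then keep the dispersion term and change the basis set. Does the barrier respond to that as well? Here set against B3LYP-D3(BJ)/def2-SVP, B3LYP-D3(BJ)/6-31G(d)//B3LYP-D3(BJ)/def2-SVP moves the barrier, counted from the separated molecules, by 0.0 kcal/mol, which counts as about the same, both in electronic energy in the gas phase.

Only now do the barriers themselves have a place, each tied to its own level: keeping the structures of the saddle point and of the minima on both sides as B3LYP-D3(BJ)/def2-SVP gave them, the barrier in electronic energy above the separated molecules in the gas phase is 11.4 kcal/mol at B3LYP-D3(BJ)/def2-SVP, 22.3 kcal/mol at B3LYP/def2-SVP and 11.4 kcal/mol at B3LYP-D3(BJ)/6-31G(d).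

What of the energy of the whole step, from the two reactants to the cyclohexene? At the geometry's own level the product side shows a reaction energy of -35.6 kcal/mol in electronic energy between the separate, relaxed molecules of the two sides at B3LYP-D3(BJ)/def2-SVP in the gas phase. With the dispersion term left out, the computed value is a reaction energy of -25.1 kcal/mol in electronic energy between the separate, relaxed molecules of the two sides at B3LYP/def2-SVP//B3LYP-D3(BJ)/def2-SVP in the gas phase. With the other basis set the single points yield a reaction energy of -35.8 kcal/mol in electronic energy between the separate, relaxed molecules of the two sides at B3LYP-D3(BJ)/6-31G(d)//B3LYP-D3(BJ)/def2-SVP in the gas phase.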